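As a synthetic chemist I read the drawing before anything else: `CC(C)(C)O/[CH:5]=[CH:7]\[O:9][CH2:1]/[CH:2]=[CH:3]/C>>CC(C)(C)O[C@@H:5]([C@H:3](C)[CH:2]=[CH2:1])[CH:7]=[O:9]`. C5 carries a tert-butoxy group and one hydrogen, and it is double-bonded to C7. C7 carries O9, and O9 links over to the methylene carbon C1. C1 is joined to C2, and C2 is double-bonded to C3, which carries the methyl group. That makes the starting material an allyl vinyl ether with a group on each end of its chain: the tert-butoxy group on C5 and the methyl group on C3. As drawn, the tert-butoxy group and O9 stand cis across the C5-C7 double bond, and the methyl group and C1 stand trans across the C2-C3 double bond.

Now count along the chain: C5, C7, O9, C1, C2, C3. That is six atoms, with a double bond at each end and the O9-C1 single bond in the middle. The two end carbons, C5 and C3, are the ones joined in the product. One bond forms and one breaks, and the two double bonds of the chain move over. O9 ends as the aldehyde oxygen on C7, and C1 ends as the methylene end of a vinyl group on C3. In the drawn product, C5 bears the tert-butoxy group, a hydrogen, C7 and C3, while C3 bears the methyl group, a hydrogen, C2 and C5. Both carbons are stereocentres. The transition state is a boat, and there the reacting atoms form a ring of six atoms.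

Each number in a solvent rests on single points at the gas-phase geometries, in electronic energy at B3LYP-D3(BJ)/def2-SVP, and is set against the gas phase; the barrier is counted from the minimum at the reactant end of the path; up to 0.5 kcal/mol counts as about the same. The calculation gives this step a barrier of 27.6 kcal/mol in the gas phase. The conductor-like model lowers the barrier by 3.2 kcal/mol in acetonitrile and lowers it by 1.6 kcal/mol in toluene. SMD lowers the barrier by 2.5 kcal/mol in acetonitrile and lowers it by 1.5 kcal/mol in toluene. Between the conductor-like model and SMD the barrier differs most for acetonitrile: by 0.7 kcal/mol, SMD's being the higher. By charge is meant the IAO charge. The labelled atoms are the chain atoms C5, C7, O9, C1, C2 and C3 as drawn: C5-C3 forms, O9-C1 breaks, C7-O9 rises to a double bond, C1-C2 rises to a double bond, C5-C7 drops to a single bond and C2-C3 drops to a single bond. At the transition state the labelled atoms bear 0.30 e more charge, signs aside, than at the reactant end of the path. In every 100 steps computed alike whose labelled atoms bear over 0.10 e more charge, signs aside, at the transition state, acetonitrile in the conductor-like model lowers the barrier in 64, raises it in 16 and leaves it about the same in 20: this step belongs to the 64 with the lower barrier; in SMD acetonitrile lowers this step's barrier.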